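Question: how high is the barrier of the step `C[C:4]#[C:2]C.C[B:9](C)[Br:3]>>C/[C:4](=[C:2](\C)[Br:3])[B:9](C)C`, how long are the bonds that carry bromine at its transition state, and what does that transition state look like?

A forecaster could see the structures and the bonds that change, and could see no number of the calculation. In the first reactant, C4 and C2 are joined by a triple bond and each carries one methyl group. In the second reactant, B9 carries two methyl groups and Br3. Partner A is `C[C:4]#[C:2]C`, which bears C2 and C4, and partner B is `C[B:9](C)[Br:3]`, which bears Br3 and B9. As drawn, from left to right, this step is a haloboration of an alkyne, boron and the halogen adding to one side over four centres. As drawn, C4-B9 and C2-Br3 form and B9-Br3 breaks, and the product has a double bond between C4 and C2.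

The forecaster pictured B9 as an electrophile approaching the triple bond and starting its bond to C4. It reasoned that Br3 would swing across from boron to carbon to relieve a positive charge developing at C2. The forecaster thought the methyl groups on the alkyne would stabilise that charge and lower the barrier, and it thought the methyl groups on boron would weaken boron as a Lewis acid and raise the barrier. The forecaster argued that moving a heavy bromine atom between two centres would cost more than moving a hydride, since the bridging geometry would be looser and the boron-bromine bond would be strong and polar. It concluded that the barrier should stand above that of a simple borane adding to an alkyne and should remain accessible with heat. The forecaster reasoned that a carbon-boron bond and a carbon-bromine bond would replace a carbon-carbon pi bond and a boron-bromine bond with a release of energy. It concluded that the transition state should be central. The forecaster expected the boron-bromine bond at that point to be stretched noticeably beyond its normal length, and it expected the new carbon-bromine bond to be still long.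

The answer begins with the energies. The level is ωB97M-V/def2-TZVP//B3LYP-D3(BJ)/def2-SVP in the gas phase and the energies are given in enthalpy, unless something else is named; a barrier is counted from the separated molecules. Across the whole step the calculation has a reaction energy in enthalpy between the separate, relaxed molecules of the two sides at ωB97M-V/def2-TZVP//B3LYP-D3(BJ)/def2-SVP in the gas phase that comes to -8.2 kcal/mol. For the frontier orbitals, the gap from the HOMO of partner A to the LUMO of partner B at B3LYP-D3(BJ)/def2-SVP, 5.8 eV, is smaller than the gap from the HOMO of partner B to the LUMO of partner A at B3LYP-D3(BJ)/def2-SVP, 8.9 eV. Next comes the split of the barrier into the cost of shape change and the contact between the partners. The 19.2 kcal/mol of electronic energy to distort partner A, the 27.0 kcal/mol of electronic energy to distort partner B and the electronic interaction energy of -36.8 kcal/mol between them add up to the barrier of 9.4 kcal/mol in electronic energy above the separated molecules at B3LYP-D3(BJ)/def2-SVP in the gas phase. Partner by partner, the electronic distortion energy of partner B at B3LYP-D3(BJ)/def2-SVP in the gas phase, 27.0 kcal/mol, is larger than that of partner A, 19.2 kcal/mol. For the enthalpy barrier, five levels can be set side by side. Keeping the structures of the saddle point and of the minima on both sides as B3LYP-D3(BJ)/def2-SVP gave them, the barrier in enthalpy above the separated molecules in the gas phase is 9.9 kcal/mol at B3LYP-D3(BJ)/def2-SVP, 7.9 kcal/mol at B3LYP-D3(BJ)/6-31G(d), 7.6 kcal/mol at PBE0-D3(BJ)/def2-SVP, 9.0 kcal/mol at PBE0-D3(BJ)/def2-TZVP and 12.2 kcal/mol at ωB97M-V/def2-TZVP. Of these, the reference value is a 12.2 kcal/mol barrier in enthalpy above the separated molecules at ωB97M-V/def2-TZVP//B3LYP-D3(BJ)/def2-SVP in the gas phase, and the blind forecast of 20.0 kcal/mol for the barrier in enthalpy above the separated molecules at ωB97M-V/def2-TZVP//B3LYP-D3(BJ)/def2-SVP in the gas phase came out 7.8 kcal/mol too high.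

The saddle point comes next, first by its lengths and then by its bond orders. By bond order is meant the Wiberg bond order in the IAO basis, by charge the IAO charge, at B3LYP-D3(BJ)/def2-SVP. The new boron-carbon bond stands at C4-B9 at 1.71 Å at the transition state, on the way to C4-B9 at 1.58 Å at the product end of the path. The bond that breaks starts from B9-Br3 at 1.96 Å at the reactant end of the path and reaches B9-Br3 at 2.19 Å at the transition state; the forecast of 2.30 Å for B9-Br3 came out 0.11 Å too long, which counts as a hit. The new carbon-bromine bond stands at C2-Br3 at 2.65 Å; the forecast of 2.50 Å for C2-Br3 came out 0.15 Å too short, which counts as a hit. Its final value is C2-Br3 at 1.95 Å at the product end of the path.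

The optimised saddle point carries a C4-B9 bond order of 0.64 at the transition state and a C2-Br3 bond order of 0.21. Beside them stand a B9-Br3 bond order of 0.72 and a C4-C2 bond order of 2.13. The boron-bromine pair starts with a charge of 0.26 e on B9 at the reactant end of the path and a charge of -0.10 e on Br3. The saddle point has a charge of 0.18 e on B9 at the transition state and a charge of -0.25 e on Br3. As for the course of the path, along the path the bonds change in one stage. For the sequence of bond changes, along the path C4-B9 changes before C2-Br3. The step as a whole comes with a synchronicity of 0.73 at the transition state.

How far has each bond come at this point? C4-B9 stands at 68% of its change in bond order at the transition state. C2-Br3 stands at 22% of its change in bond order. B9-Br3 stands at 42% of its change in bond order. On average the three forming and breaking bonds stand at 44% of their change in bond order, and the blind forecast that the transition state would be central holds: this is a central transition state.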